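`COCC(C)(C)[c:1]1[n:4][s:5][c:7](=O)[o:6]1`

Notes to self on what "the barrier" means for this one. C1-O6 and S5-C7 are the two bonds that have to break, as drawn in `COCC(C)(C)[c:1]1[n:4][s:5][c:7](=O)[o:6]1>>COCC(C)(C)[C:1]#[N+:4][S-:5].O=[C:7]=[O:6]`.

The step drawn here, read from left to right, is a loss of carbon dioxide from a 1,3,4-oxathiazol-2-one to a nitrile sulfide.

Reading the left side: the ring has five atoms, in the order C1, N4, S5, C7, O6. C1 carries a quaternary carbon with two methyl groups and a methoxymethyl arm, and C7 carries the carbonyl oxygen. Cut C1-O6 and S5-C7 and two fragments remain: C7 leaves with O6 and the carbonyl oxygen as carbon dioxide, while C1, N4 and S5 stay on the chain. C7-O6 rises to a double bond in the drawn product, and C1-N4 is drawn as a triple bond on the right.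

What is open? How high is the saddle point between the ring and the two fragments? How far does that number move from one kind of energy to the next, and in which direction? Where does the step end?

Unless something else is named, an energy here is an electronic energy at ωB97M-V/def2-TZVP on geometries from B3LYP-D3(BJ)/def2-SVP in the gas phase, and a barrier is counted from the reactant at its lowest located minimum. On that footing, the step faces a 39.2 kcal/mol barrier at ωB97M-V/def2-TZVP//B3LYP-D3(BJ)/def2-SVP in the gas phase, in electronic energy, above the reactant at its lowest located minimum. Bringing in zero-point energy gives a 37.3 kcal/mol barrier at ωB97M-V/def2-TZVP//B3LYP-D3(BJ)/def2-SVP in the gas phase, in electronic energy with zero-point energy, above the reactant at its lowest located minimum. Enthalpy is the next kind, and there the step has a 37.8 kcal/mol barrier at ωB97M-V/def2-TZVP//B3LYP-D3(BJ)/def2-SVP in the gas phase, in enthalpy, above the reactant at its lowest located minimum. Free energy with every vibration treated as harmonic gives a 36.5 kcal/mol barrier at ωB97M-V/def2-TZVP//B3LYP-D3(BJ)/def2-SVP in the gas phase, in free energy (harmonic, 1 atm), above the reactant at its lowest located minimum.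

Now the soft vibrations. The treatment of low modes after Grimme gives each vibration an entropy between that of a harmonic oscillator and that of a free rotor, closer to the rotor the softer the vibration, while zero-point energy and enthalpy stay harmonic. With the low modes handled that way, the free energy comes to a 36.6 kcal/mol barrier at ωB97M-V/def2-TZVP//B3LYP-D3(BJ)/def2-SVP in the gas phase, in free energy (low modes after Grimme, 1 atm), above the reactant at its lowest located minimum.

The standard state is the remaining choice. Changing it for the harmonic free energy leaves the step with a 36.5 kcal/mol barrier at ωB97M-V/def2-TZVP//B3LYP-D3(BJ)/def2-SVP in the gas phase, in free energy (harmonic, 1 M), above the reactant at its lowest located minimum. The same change with the low modes after Grimme gives a 36.6 kcal/mol barrier at ωB97M-V/def2-TZVP//B3LYP-D3(BJ)/def2-SVP in the gas phase, in free energy (low modes after Grimme, 1 M), above the reactant at its lowest located minimum.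

Where does the step lead? The step has a reaction energy of 16.8 kcal/mol at ωB97M-V/def2-TZVP//B3LYP-D3(BJ)/def2-SVP in the gas phase, in electronic energy, between the minima at the two ends of the path. The geometry method gives a reaction energy of 9.3 kcal/mol at B3LYP-D3(BJ)/def2-SVP in the gas phase, in electronic energy, between the minima at the two ends of the path.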